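`Clc1ccc([CH:2]=[N+:3]=[N-:5])cc1.FC(F)C[C:6]#[CH:1]`

The diazo carbon C2 of `Clc1ccc([CH:2]=[N+:3]=[N-:5])cc1` carries one hydrogen and a phenyl ring with chlorine at its para position. C2 is bonded to N3, and N3 to the terminal N5. In `FC(F)C[C:6]#[CH:1]` the terminal alkyne carbon C1 carries one hydrogen, while C6 carries a methylene group that leads on to a carbon with two fluorines.

The product as drawn is `FC(F)C[C:6]1=[CH:1][C@H:2](c2ccc(Cl)cc2)[N:3]=[N:5]1`, with a five-membered ring made of C6, C1, C2, N3 and N5. Two bonds form, C2-C1 and N5-C6. C2-N3 drops to a single bond, and C1-C6, drawn triple in the alkyne, is drawn double in the ring.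

As drawn, from left to right, this step is a 1,3-dipolar cycloaddition of a diazo compound to an alkyne.

Where was the geometry found? The saddle point and the minima on both sides were optimised at B3LYP-D3(BJ)/def2-SVP, and each other level here is a single point on those geometries. At the saddle point the reacting atoms form a ring of five atoms.

How high is the barrier at the level of the geometry? Energies are given in electronic energy at B3LYP-D3(BJ)/def2-SVP in the gas phase and a barrier is counted from the separated molecules, unless something else is named. On that convention the calculation gives a barrier of 11.8 kcal/mol above the separated molecules, in electronic energy at B3LYP-D3(BJ)/def2-SVP in the gas phase.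

What do the other levels give for the same saddle point? Taking them name by name, the first is a barrier of 14.1 kcal/mol above the separated molecules, in electronic energy at M06-2X/6-31G(d)//B3LYP-D3(BJ)/def2-SVP in the gas phase. Beside it stands a barrier of 17.9 kcal/mol above the separated molecules, in electronic energy at M06-2X/def2-TZVP//B3LYP-D3(BJ)/def2-SVP in the gas phase. Then comes a barrier of 15.0 kcal/mol above the separated molecules, in electronic energy at ωB97X-D/def2-SVP//B3LYP-D3(BJ)/def2-SVP in the gas phase. The last of the four is a barrier of 16.0 kcal/mol above the separated molecules, in electronic energy at ωB97X-D/6-311+G(d,p)//B3LYP-D3(BJ)/def2-SVP in the gas phase.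

What do the same levels give for the whole step, from the separated reactants to the product? The geometry's own level comes out with a -51.1 kcal/mol reaction energy between the separate, relaxed molecules of the two sides, in electronic energy at B3LYP-D3(BJ)/def2-SVP in the gas phase. The single points begin with a -56.6 kcal/mol reaction energy between the separate, relaxed molecules of the two sides, in electronic energy at M06-2X/6-31G(d)//B3LYP-D3(BJ)/def2-SVP in the gas phase. Beside it stands a -48.3 kcal/mol reaction energy between the separate, relaxed molecules of the two sides, in electronic energy at M06-2X/def2-TZVP//B3LYP-D3(BJ)/def2-SVP in the gas phase. Then comes a -57.6 kcal/mol reaction energy between the separate, relaxed molecules of the two sides, in electronic energy at ωB97X-D/def2-SVP//B3LYP-D3(BJ)/def2-SVP in the gas phase. The series closes with a -54.9 kcal/mol reaction energy between the separate, relaxed molecules of the two sides, in electronic energy at ωB97X-D/6-311+G(d,p)//B3LYP-D3(BJ)/def2-SVP in the gas phase.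

How far does each barrier lie from the one at the level of the geometry? Taken in the same order, with B3LYP-D3(BJ)/def2-SVP as the reference, M06-2X/6-31G(d)//B3LYP-D3(BJ)/def2-SVP gives a barrier, counted from the separated molecules, that is 2.3 kcal/mol higher, in electronic energy in the gas phase. Next, with B3LYP-D3(BJ)/def2-SVP as the reference, M06-2X/def2-TZVP//B3LYP-D3(BJ)/def2-SVP gives a barrier, counted from the separated molecules, that is 6.1 kcal/mol higher, in electronic energy in the gas phase. In the third case, with B3LYP-D3(BJ)/def2-SVP as the reference, ωB97X-D/def2-SVP//B3LYP-D3(BJ)/def2-SVP gives a barrier, counted from the separated molecules, that is 3.2 kcal/mol higher, in electronic energy in the gas phase. And for the fourth, with B3LYP-D3(BJ)/def2-SVP as the reference, ωB97X-D/6-311+G(d,p)//B3LYP-D3(BJ)/def2-SVP gives a barrier, counted from the separated molecules, that is 4.2 kcal/mol higher, in electronic energy in the gas phase.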